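In `CCC[Si-:1](CCC)[S@H+:8]C>>CCC[SiH:1](CCC)[S:8]C`, one bond has to be made, Si1-H8, and one has to be broken, S8-H8. The step drawn here, read from left to right, is a shift of a hydrogen from sulfur to silicon in the Lewis adduct of a silylene with a single thiol molecule, the second half of the insertion into the S-H bond, computed in the gas phase. The left side is a single molecule with two formal charges, minus on Si1 and plus on S8, and these two atoms are bonded to each other. Si1 has three substituents as drawn: two propyl groups, each joined through its chain end, and S8. S8 has three as well: Si1, a methyl group and H8, and the drawing gives it a defined configuration. The right side is a single uncharged molecule, a silane that carries a methylthio group. Here Si1 has four substituents: the two propyl groups, S8 and the former H8. S8 has two, Si1 and the methyl group, and the drawing marks no configuration at it. The geometries come from B3LYP-D3(BJ)/def2-SVP and stay the same at both levels; the energies are electronic, in the gas phase; a reaction energy is the difference between the reactant and the product, each at its lowest located minimum. From B3LYP-D3(BJ)/def2-SVP to ωB97M-V/def2-TZVP this step's reaction energy goes from -53.5 kcal/mol to -55.7 kcal/mol: a shift of -2.2 kcal/mol. Over 141 counted steps of this class, the shift has a median of -1.7 kcal/mol, eight of ten from -2.5 kcal/mol to -0.9 kcal/mol; this step is among those counted and lies inside that span. For a further step in this class, the estimate of the reaction energy at ωB97M-V/def2-TZVP is the value at B3LYP-D3(BJ)/def2-SVP less 1.7 kcal/mol, allowing 0.8 kcal/mol (how far that span reaches from its median); the margin is on the shift between the two levels alone, not on how accurate either level is. This step by the rule: -53.5 kcal/mol less 1.7 kcal/mol comes to -55.2 kcal/mol; at ωB97M-V/def2-TZVP the calculation gives -55.7 kcal/mol; the difference, 0.5 kcal/mol, is inside the margin; without the median shift the two values lie 2.2 kcal/mol apart.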